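What could the forecaster see? It saw the two structures, the bonds that change, the level and the medium. What it could not see was any number of the calculation.

The step as drawn is `C[c:10]1[n:5][cH:1][cH:8][n:6][n:4]1.CO/[CH:9]=[CH:2]/[N+](=O)[O-]>>CO[C@H:9]1[C@@:10]2(C)[N:5]=[CH:1][C@H:8]([N:6]=[N:4]2)[C@@H:2]1[N+](=O)[O-]`. The step drawn here, read from left to right, is a Diels-Alder reaction of an azine with an alkene or allene. Partner A is `C[c:10]1[n:5][cH:1][cH:8][n:6][n:4]1`, which bears C1, N4, N5, N6, C8 and C10, and partner B is `CO/[CH:9]=[CH:2]/[N+](=O)[O-]`, which bears C2 and C9. Partner A is a six-membered ring in which C10 bears the methyl group and stands between N4 and N5, while C8 stands between C1 and N6. Partner B is an alkene with the methoxy group on C9 and the nitro group on C2. Two bonds form, C10-C9 and C8-C2.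

What can be reasoned from this alone? The forecaster reasoned that C10 should be the more electrophilic ring carbon and C8 the less electron-poor end. It argued that the methoxy group would push density toward C2 and that the nitro group would leave C9 the electron-poor end. The forecaster concluded that the pairing of C10 with C9 and of C8 with C2 would exploit neither polarization cleanly. The forecaster expected a fairly balanced transition state from this mismatch. The forecaster expected C10-C9 to be the longer partial bond because C10 would become a quaternary centre and C9 would carry the methoxy group at that same end. The forecaster expected C8-C2 to be the more advanced bond. The forecaster reasoned that the barrier would have to pay for the ring giving up its conjugation. It reasoned that the mismatch would remove much acceleration and that the nitro group would cost further reactivity. The forecaster concluded that the transition state would sit roughly midway along the path.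

How many stages does the path have? The path has a single stage. Then the geometry of the saddle point is the thing to ask about. The optimised structure has a C10-C9 distance of 2.24 Å at the transition state. The forecast of 2.38 Å for C10-C9 proved 0.14 Å too long, which counts as a hit. For the other forming bond the same structure shows a C8-C2 distance of 1.96 Å. The forecast of 2.16 Å for C8-C2 proved 0.20 Å too long. What do these two distances reach in the product? The path ends with a C10-C9 distance of 1.58 Å at the product end of the path and a C8-C2 distance of 1.54 Å.

Distances say nothing directly about bonding, so a measure is needed. The bond orders are of Wiberg's kind, in the IAO basis and the charges are IAO charges, at B3LYP-D3(BJ)/def2-SVP. The forming bonds appear with C10-C9 with a bond order of 0.32 at the transition state and C8-C2 with a bond order of 0.50. In the product N4-N6 and N5-C1 rise to double bonds, and C9-C2 drops to a single bond. The saddle point has N4-N6 with a bond order of 1.64 at the transition state, N5-C1 with a bond order of 1.63 and C9-C2 with a bond order of 1.29. Where does that leave the forming bonds on the way from one end to the other? C10-C9 stands at 36% of its change in bond order, and C8-C2 stands at 53% of its change in bond order. Looking at the pair, the two forming bonds have made 44% of their change in bond order on average. The blind forecast that the transition state would be central holds: this is a central transition state.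

What does it cost to reach this geometry? A word on the energies: the setting, unless another is named: electronic energy, ωB97M-V/def2-TZVP//B3LYP-D3(BJ)/def2-SVP, the gas phase, with a barrier measured from the complex of the two partners. Partner A needs 26.5 kcal/mol of electronic energy to distort partner A into its transition-state shape at B3LYP-D3(BJ)/def2-SVP in the gas phase. Partner B needs 18.2 kcal/mol of electronic energy to distort partner B into its transition-state shape at B3LYP-D3(BJ)/def2-SVP in the gas phase. Set against the distortion is an electronic interaction energy of -20.4 kcal/mol between the two distorted partners at the transition state at B3LYP-D3(BJ)/def2-SVP in the gas phase.

Which way has charge moved at the saddle point? Partner B has given up 0.08 e of charge at the transition state, and partner A has taken up 0.08 e of charge at the transition state. The orbitals of the free partners can stand beside that: the gap from the HOMO of partner B to the LUMO of partner A at B3LYP-D3(BJ)/def2-SVP, 5.5 eV, is larger than the gap from the HOMO of partner A to the LUMO of partner B at B3LYP-D3(BJ)/def2-SVP, 4.3 eV.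

And the balance between the two ends of the step? The calculation arrives at a reaction energy that comes to -2.0 kcal/mol in electronic energy between the minima at the two ends of the path at ωB97M-V/def2-TZVP//B3LYP-D3(BJ)/def2-SVP in the gas phase.

The last thing to know is the height of the climb, and a sceptic will want it from more than one level. The barrier in electronic energy above the complex of the two partners in the gas phase, always with the saddle point and the minima on both sides as optimised at B3LYP-D3(BJ)/def2-SVP, comes to 32.9 kcal/mol at B3LYP-D3(BJ)/def2-SVP, 35.7 kcal/mol at B3LYP/6-31G(d), 36.1 kcal/mol at B3LYP-D3(BJ)/def2-TZVP, 36.8 kcal/mol at ωB97X-D/6-311+G(d,p) and 35.8 kcal/mol at ωB97M-V/def2-TZVP. The blind forecast of 23.0 kcal/mol for the barrier in electronic energy above the complex of the two partners at ωB97M-V/def2-TZVP//B3LYP-D3(BJ)/def2-SVP in the gas phase proved 12.8 kcal/mol too low.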